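The bonds to make and break carry the atom labels of the reaction as drawn: `[CH2:2]=[O+:7][O-:4].c1cc([CH:1]=[CH2:5])co1>>c1cc([C@H:1]2[CH2:2][O:7][O:4][CH2:5]2)co1`. The step drawn here, read from left to right, is a 1,3-dipolar cycloaddition of a carbonyl oxide to an alkene.

The new bonds are C2-C1 and O4-C5, and C2-O7 and C1-C5 each drop to a single bond. No bond is lost outright. The left side holds two molecules. One is the carbonyl oxide, a chain of three heavy atoms in which C2, a methylene end, is doubly bonded to O7, and O7 is singly bonded to O4. O7 carries the formal positive charge and O4 the formal negative charge. The other molecule is a furan with a vinyl group on a ring carbon that has no bond to the ring oxygen. C1 is the inner vinyl carbon, attached to the furan, and C5 is the methylene end of the vinyl group. The right side holds one molecule, a cyclic peroxide with a five-membered ring and no formal charges. Its ring runs C1, C2, O7, O4, C5 and back to C1. C2 and C5 carry two hydrogens each, and C1 carries one hydrogen and the furan ring.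

All energies are electronic energies in the gas phase; one set of geometries, optimised at B3LYP-D3(BJ)/def2-SVP, serves both levels; each reaction energy is taken between the separate, relaxed molecules of the two sides. The reaction energy of this step is -59.3 kcal/mol at B3LYP/def2-SVP, -64.0 kcal/mol at B3LYP-D3(BJ)/def2-SVP; the shift is -4.7 kcal/mol. Among the 241 steps counted for this class, the same change of level shifts the reaction energy by -5.2 kcal/mol in the median, by -6.5 kcal/mol to -4.5 kcal/mol in eight of ten; this step, one of those counted, lies inside that span. Given a further step of the class, the class's rule gives its reaction energy at B3LYP-D3(BJ)/def2-SVP as the one at B3LYP/def2-SVP less 5.2 kcal/mol; the margin is 1.3 kcal/mol, that span's farthest reach from its median; the margin is on the shift between the two levels alone, not on how accurate either level is. Applied to this step, the rule turns -59.3 kcal/mol into -64.5 kcal/mol (less 5.2 kcal/mol), where B3LYP-D3(BJ)/def2-SVP gives -64.0 kcal/mol; 0.5 kcal/mol apart, inside the margin.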